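How high is the barrier in this step: `c1([C@@H]2O[C@H](CC)[C@@H](O)[C@H](O)[C@H]2O)cc(Cc2cnc(nc2)-c2[cH:6][cH:9]oc2)c(Cl)cc1.F[C:1](F)F>>n1cc(cnc1C1[C@@H:6]([CH:9]OC=1)[C:1](F)(F)F)Cc1cc([C@@H]2O[C@@H]([C@@H](O)[C@@H]([C@H]2O)O)CC)ccc1Cl`?

The drawing shows an attack of a small carbon radical at a ring carbon of a five-membered aromatic ring.

Which bonds have to change? One new bond, C6-C1, forms between the ring carbon C6 and the radical carbon C1. As drawn, no bond breaks. C6-C9 falls to a single bond: it belongs to the aromatic ring of the substrate, and in the product it joins two ring carbons by a single line. The unpaired electron, drawn on C1 in the trifluoromethyl radical, is drawn on C9 in the product.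

What surrounds the reacting atoms? C1 carries three fluorine atoms. In the substrate, C6 carries one hydrogen and has two ring neighbours: C9 and the ring carbon that bears the pyrimidine ring. C9 also carries one hydrogen, and its other ring neighbour is the ring oxygen. In the product, C6 holds its hydrogen and the new trifluoromethyl group.

How far apart are C6 and C1 at the saddle point? The structure shows C6-C1 at 2.18 Å at the transition state, beside C6-C1 measuring 1.53 Å at the end of the path.

What of the ring bond in these pictures? The calculation yields C6-C9 of length 1.35 Å at the path's start, C6-C9 at 1.38 Å in the transition structure and C6-C9 at 1.50 Å in the path's last minimum.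

Now the energies. Here, barriers count from the isolated molecules, in gas-phase electronic energy. A neural network potential named OrbMol v2 provided both geometries and energies.

What does the climb cost? The computation finds a barrier that comes to 4.1 kcal/mol. One initial conformer underlies the barrier.

And how do the two sides compare? The step comes out with a -22.3 kcal/mol reaction energy between the separated, relaxed molecules of both sides. The potential stands in for ωB97M-V with def2-TZVPD. The energy of the separated reactants was raised by four tenths of a kcal/mol, to match DFT on related steps.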